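Read as drawn, the step joins two molecules: `C[C:5]#[N+:9][CH2-:3].C[C:1]1=[CH:6]C1>>C[C:5]1=[N:9][CH2:3][C@:1]2(C)C[C@H:6]12`. As drawn, from left to right, this step is a 1,3-dipolar cycloaddition of a nitrile ylide to an alkene.

The nitrile ylide `[CH2-:3][N+:9]#[C:5]C` carries a methyl group on C5, at one end of its three-atom chain, and two hydrogens on C3, at the other end. C3 bears the formal negative charge; N9, the central atom, bears the formal positive charge and is triply bonded to C5. The other reactant, `C[C:1]1=[CH:6]C1`, is a methylcyclopropene: a three-membered ring that contains one double bond. That double bond joins C1, which carries a methyl group, to C6, which carries a hydrogen. In the product `C[C:5]1=[N:9][CH2:3][C@:1]2(C)C[C@H:6]12`, two bonds form: C5-C6 forms, linking the methyl-bearing end of the ylide to the hydrogen-bearing alkene carbon, and C3-C1 forms, linking the methylene end to the methyl-bearing alkene carbon. C6-C1 drops to a single bond. The triple bond at N9 has become a double bond, and both formal charges are gone. The product contains a five-membered ring that shares one edge with a three-membered ring. C1 and C6 are drawn as stereocentres.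

For both reaction energies the reactant side's energy is taken off the product side's: a difference between the separate, relaxed molecules of the two sides; in this class two molecules become one; the geometries, the harmonic frequencies and the energies all come from one level, B3LYP-D3(BJ)/def2-SVP in the gas phase; each species counts as an ideal gas at 1 atm, 298.15 K. This step's reaction energy is -95.6 kcal/mol in electronic energy and -75.1 kcal/mol in free energy: a correction of +20.5 kcal/mol. +15.9 kcal/mol is the entropy term by itself: two freely moving molecules have become one, which trades translation and rotation for vibration; zero-point energy and thermal enthalpy make up the other +4.6 kcal/mol of the correction. Leaving the class aside and counting all 22,021 computed steps in which two molecules become one, none larger than 28 non-hydrogen atoms, the median correction is +18.1 kcal/mol, four in five from +16.1 kcal/mol to +19.7 kcal/mol; so a step of no known class is estimated by its electronic reaction energy plus 18.1 kcal/mol, with 2.0 kcal/mol as the margin. The margin is too narrow for some kinds of joining, though, whose correction is only about 15 kcal/mol. In this one class 262 steps are counted: median correction +19.4 kcal/mol, four fifths of them between +18.3 kcal/mol and +20.3 kcal/mol; this step lies over that range. To estimate the reaction energy in free energy of a further step of this class, add 19.4 kcal/mol to its electronic reaction energy and allow 1.1 kcal/mol, as far as that range reaches from the median; such a margin covers the correction alone and says nothing of how accurate either reaction energy is. On this step the coarser rule gives -77.5 kcal/mol against -75.1 kcal/mol computed: 2.4 kcal/mol apart, outside the coarser rule's margin of 2.0 kcal/mol. By the class's rule the estimate is -95.6 kcal/mol plus 19.4 kcal/mol, or -76.2 kcal/mol: a gap of 1.1 kcal/mol to the computed -75.1 kcal/mol, inside that rule's margin of 1.1 kcal/mol; here the class's rule comes nearer; a step beyond the end of the class's range that lies nearer the median can still lie inside the class's margin, which is that range's longer side. B3LYP-D3(BJ)/def2-SVP puts this step's electronic reaction energy too high: on the same geometries ωB97M-V/def2-TZVP gives -102.6 kcal/mol.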